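How high is the barrier when this palladium alkyl passes a hydrogen to the metal? Here is the step, drawn from start to end: `[Pd:6]([Cl:4])([CH2:3][CH2:1]c1c2NC(=O)C(=O)c2cc(c1)S(=O)(=O)N1[C@H](COC)CCC1)<-[P:5](C(C)(C)C)(C(C)(C)C)c1ccccc1-c1ccccc1>>[PdH:6]<-1(<-[CH:1](c2cc(S(N3CCC[C@H]3COC)(=O)=O)cc3c2NC(=O)C3=O)=[CH2:3]1)([Cl:4])<-[P:5](C(C)(C)C)(c1ccccc1-c1ccccc1)C(C)(C)C`

In kind, the step is a beta-hydride elimination at palladium. At the start Pd6 bears a biphenylyl di-tert-butylphosphine and chloride. The chain on the metal is just two carbons long: C3 sits on Pd6, and its neighbour C1 carries H1 and an aromatic ring. That ring is fused to a lactam ring with two carbonyl groups, and it also bears a sulfonyl group leading to a pyrrolidine ring with a methoxymethyl arm, all of it pointing away from the metal. Structures and energies were computed with the neural network potential OrbMol v2. As drawn, Pd6-H1 forms, and C1-H1 breaks; C1 joins Pd6 as part of the bound alkene. At the start H1 and C1 are held by Pd6 in an agostic contact that is not drawn. On Pd6, C3 lies opposite P5 at the start and the former H1 opposite Cl4 at the end; forms with the ligands rearranged were left out.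

The forecaster was given the kind of step, the drawing and a short note on the start, and no number. It read the start as an alkyl already held by the leaning C1-H1 bond, with no ligand needing to leave, and it pictured a short slide of H1 onto Pd6 as C3 and C1 drew together toward a double bond, which pointed to a small barrier. It judged that the phosphine crowded the metal and favoured a compact arrangement without giving much direct help, while chloride, a weak holder of the site opposite, offered the incoming hydride a comfortable seat. It weighed the electron-poor aryl group, which made H1 a little less hydride-like yet promised a conjugated alkene able to take electrons back from the metal, against the poor seat of that alkene opposite phosphine and the crowding the aryl group added. It reckoned that trading a carbon-hydrogen bond and the agostic contact for a metal hydride and a side-on alkene left the step mildly uphill. From that it placed the saddle somewhat late, with the bond from Pd6 to H1 almost finished and C1-H1 well stretched yet unbroken.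

Here is what the calculation found, starting with the travelling hydrogen. C1-H1 moves from 1.17 Å in the starting form to 1.63 Å at the top of the barrier. On C1-H1 in the transition state the forecaster named 1.48 Å, which is 0.15 Å too short. Pd6-H1 goes from 1.56 Å at the top of the barrier to 1.52 Å in the final form. For Pd6-H1 at the transition state the forecast came to 1.60 Å, 0.04 Å too long. The angle C1-H1-Pd6 is 91° at the top of the barrier and 70° in the final form. The two carbons of the chain follow. In the starting form Pd6-C1 is 2.36 Å, at the top of the barrier 2.27 Å. In the starting form Pd6-C3 is 2.00 Å, at the top of the barrier 2.12 Å, in the final form 2.33 Å. At the top of the barrier C3-C1 is 1.40 Å; it is 1.49 Å in the starting form and 1.36 Å in the final form. The two ligands that stay on the metal come after them. In the starting form Pd6-P5 is 2.44 Å, at the top of the barrier 2.36 Å, in the final form 2.29 Å. Pd6-Cl4 goes from 2.34 Å through 2.39 Å at the top of the barrier to 2.43 Å.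

Now turn to the energies. OrbMol v2 was fitted to ωB97M-V/def2-TZVPD, and a small network taught at that level on like steps corrected its electronic energies. The electronic energies contain no zero-point energy, while a hydrogen moves in this step. Barriers count from the starting minimum, as gas-phase electronic energy. The step asks for a climb of 3.8 kcal/mol to the saddle point. The barrier rests on one initial conformer. The guess for the barrier, 5.5 kcal/mol, was 1.7 kcal/mol too high. The second minimum sits 8.8 kcal/mol below the first. On end minus start the forecaster offered 3.0 kcal/mol, which is 11.8 kcal/mol too high.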